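`O=S(=O)(c1ccccc1)[N:3]=[N+:1]=[N-:2].CC(=O)[C:9]#[CH:4]`

The ring in which the bonds change holds five atoms, N3, N1, N2, C9 and C4, and they come from the two molecules of `O=S(=O)(c1ccccc1)[N:3]=[N+:1]=[N-:2].CC(=O)[C:9]#[CH:4]>>CC(=O)[c:9]1[n:2][n:1][n:3](S(=O)(=O)c2ccccc2)[cH:4]1`. As drawn, from left to right, this step is a 1,3-dipolar cycloaddition of an azide to an alkyne. N3 carries the phenylsulfonyl group and N2 is the other end of the azide chain, with N1 between them. C9 carries the acetyl group and C4 carries a hydrogen. The new bonds are N3-C4 and N2-C9, and they close the ring of the product.

How high is the barrier to this step? Which value does it take for each kind of energy, for each level of theory and for each continuum medium? Unless something else is named, an energy here is an electronic energy at ωB97M-V/def2-TZVP on geometries from B3LYP-D3(BJ)/def2-SVP in the gas phase, and a barrier is counted from the separated molecules. For this saddle point the calculation gives a barrier of 16.9 kcal/mol in electronic energy above the separated molecules at ωB97M-V/def2-TZVP//B3LYP-D3(BJ)/def2-SVP in the gas phase.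

With zero-point energy included, the step has a barrier of 17.6 kcal/mol in electronic energy with zero-point energy above the separated molecules at ωB97M-V/def2-TZVP//B3LYP-D3(BJ)/def2-SVP in the gas phase. At the level of the geometries, going from electronic energy to electronic energy with zero-point energy at B3LYP-D3(BJ)/def2-SVP in the gas phase moves the barrier, counted from the separated molecules, by 0.7 kcal/mol, which counts as about the same. The next kind of energy gives a barrier of 17.3 kcal/mol in enthalpy above the separated molecules at ωB97M-V/def2-TZVP//B3LYP-D3(BJ)/def2-SVP in the gas phase. The free energy of activation is the difference in Gibbs free energy between the transition state and the separated reactants at a given temperature and standard state. The harmonic treatment yields a barrier of 29.9 kcal/mol in free energy (harmonic, 1 atm) above the separated molecules at ωB97M-V/def2-TZVP//B3LYP-D3(BJ)/def2-SVP in the gas phase. Seen as a shift, going from electronic energy to free energy (harmonic, 1 atm) at B3LYP-D3(BJ)/def2-SVP in the gas phase raises the barrier, counted from the separated molecules, by 13.0 kcal/mol. Treating the low modes after Grimme yields a barrier of 31.2 kcal/mol in free energy (low modes after Grimme, 1 atm) above the separated molecules at ωB97M-V/def2-TZVP//B3LYP-D3(BJ)/def2-SVP in the gas phase. A change of standard state then leads to a barrier of 28.0 kcal/mol in free energy (harmonic, 1 M) above the separated molecules at ωB97M-V/def2-TZVP//B3LYP-D3(BJ)/def2-SVP in the gas phase. The same change, applied to the Grimme treatment, leads to a barrier of 29.3 kcal/mol in free energy (low modes after Grimme, 1 M) above the separated molecules at ωB97M-V/def2-TZVP//B3LYP-D3(BJ)/def2-SVP in the gas phase.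

The structures can now stay fixed while the level of theory changes. In electronic energy, keeping the structures of the saddle point and of the minima on both sides as B3LYP-D3(BJ)/def2-SVP gave them, the barrier in electronic energy above the separated molecules in the gas phase is 11.0 kcal/mol at B3LYP-D3(BJ)/def2-SVP, 9.7 kcal/mol at B3LYP-D3(BJ)/6-31G(d), 15.1 kcal/mol at M06-2X/6-31G(d), 19.5 kcal/mol at M06-2X/def2-TZVP and 16.9 kcal/mol at ωB97M-V/def2-TZVP. Three comparisons start from the level that supplied the geometries. In the first, set against B3LYP-D3(BJ)/def2-SVP, B3LYP-D3(BJ)/6-31G(d)//B3LYP-D3(BJ)/def2-SVP lowers the barrier, counted from the separated molecules, by 1.3 kcal/mol, both in electronic energy in the gas phase. In the second, set against B3LYP-D3(BJ)/def2-SVP, M06-2X/6-31G(d)//B3LYP-D3(BJ)/def2-SVP raises the barrier, counted from the separated molecules, by 4.1 kcal/mol, both in electronic energy in the gas phase. In the third, set against B3LYP-D3(BJ)/def2-SVP, M06-2X/def2-TZVP//B3LYP-D3(BJ)/def2-SVP raises the barrier, counted from the separated molecules, by 8.5 kcal/mol, both in electronic energy in the gas phase.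

Continuum media come next, with two models for each of two media. For the first medium, going from the gas phase to a conductor-like polarizable continuum model of acetonitrile at B3LYP-D3(BJ)/def2-SVP, in electronic energy, raises the barrier, counted from the separated molecules, by 2.8 kcal/mol. Alongside it, going from the gas phase to the SMD (solvation model based on density) continuum model of acetonitrile at B3LYP-D3(BJ)/def2-SVP, in electronic energy, raises the barrier, counted from the separated molecules, by 1.3 kcal/mol. For the second medium, going from the gas phase to a conductor-like polarizable continuum model of toluene at B3LYP-D3(BJ)/def2-SVP, in electronic energy, raises the barrier, counted from the separated molecules, by 1.6 kcal/mol. Finally, going from the gas phase to the SMD (solvation model based on density) continuum model of toluene at B3LYP-D3(BJ)/def2-SVP, in electronic energy, moves the barrier, counted from the separated molecules, by 0.1 kcal/mol, which counts as about the same.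

Where does the step lead? The step shows a -63.5 kcal/mol reaction energy in electronic energy between the minima at the two ends of the path at B3LYP-D3(BJ)/def2-SVP in the gas phase. The step has a -64.8 kcal/mol reaction energy in electronic energy between the minima at the two ends of the path at ωB97M-V/def2-TZVP//B3LYP-D3(BJ)/def2-SVP in the gas phase.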